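Notes to self on one fork, two molecules and two ways to join them. The starting pair is the same for both paths: the ketene `O=[C:6]=[C:4](Cl)Cl` and the alkyne `C[C:1]#[C:2]C#N`. Read the atoms off. In the ketene, C6 is the carbonyl carbon, bonded to the oxygen and to C4, and C4 carries both chlorines. In the alkyne, C1 carries the methyl group and C2 carries the cyano group. Both paths make two new carbon-carbon bonds, and the only thing that differs is which alkyne carbon meets which ketene carbon.

On the heavier-group carbon to carbonyl carbon path, drawn as `O=[C:6]=[C:4](Cl)Cl.C[C:1]#[C:2]C#N>>C[C:1]1=[C:2](C#N)[C:6](=O)[C:4]1(Cl)Cl`, C6-C2 forms and C4-C1 forms. On the lighter-group carbon to carbonyl carbon path, drawn as `O=[C:6]=[C:4](Cl)Cl.C[C:1]#[C:2]C#N>>C[C:1]1=[C:2](C#N)[C:4](Cl)(Cl)[C:6]1=O`, C6-C1 forms and C4-C2 forms. In both, C4-C6 drops to a single bond and C1-C2 drops from a triple to a double bond. Each drawn product holds a four-membered ring. The ring carbonyl sits next to the cyano-bearing carbon in one product and next to the methyl-bearing carbon in the other. The substituents themselves stay where they were.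

Open questions, then. How far has each new bond come at each transition state? How high is each barrier? And in what do the two transition states differ?

Bonds come ahead of energies in these notes, and by bond order is meant the Wiberg bond order in the IAO basis, at B3LYP-D3(BJ)/def2-SVP. Take the heavier-group carbon to carbonyl carbon path. C6-C2 has covered 53% of the way to its product bond order at the transition state of the heavier-group carbon to carbonyl carbon path, and C4-C1 has covered 14% of the way to its product bond order. Now the other pairing of atoms. C6-C1 has covered 45% of the way to its product bond order at the transition state of the lighter-group carbon to carbonyl carbon path, and C4-C2 has covered 10% of the way to its product bond order.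

On to the heights, where the level is ωB97M-V/def2-TZVP//B3LYP-D3(BJ)/def2-SVP in the gas phase, the energies are given in electronic energy and a barrier is counted from the separated molecules, unless something else is named. Setting one path beside the other, going from the lighter-group carbon to carbonyl carbon path to the heavier-group carbon to carbonyl carbon path raises the barrier in electronic energy above the separated molecules at ωB97M-V/def2-TZVP//B3LYP-D3(BJ)/def2-SVP in the gas phase by 1.1 kcal/mol, from 23.0 kcal/mol to 24.1 kcal/mol. For the verdict of the calculation, the lighter-group carbon to carbonyl carbon path is favoured over the heavier-group carbon to carbonyl carbon path, of the paths computed.

Now to the two transition states, one question at a time. Where on the path do they stand? Here the transition state is early in both paths. How far have the forming bonds come as a pair? In the calculation, the mean share of their change in bond order that the two forming bonds have made at the transition state of the heavier-group carbon to carbonyl carbon path, 34%, is larger than that at the transition state of the lighter-group carbon to carbonyl carbon path, 27%. How evenly do the two bonds move? On that count, the synchronicity at the transition state of the lighter-group carbon to carbonyl carbon path, 0.36, is smaller than that at the transition state of the heavier-group carbon to carbonyl carbon path, 0.43. Which new bond trails on each path? For the one pairing, at the transition state of the heavier-group carbon to carbonyl carbon path, C4-C1 is less advanced than C6-C2. For the other, at the transition state of the lighter-group carbon to carbonyl carbon path, C4-C2 is less advanced than C6-C1.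

What about the two products? Computed for the drawn rings, the reaction energy in electronic energy between the separate, relaxed molecules of the two sides at ωB97M-V/def2-TZVP//B3LYP-D3(BJ)/def2-SVP in the gas phase on the heavier-group carbon to carbonyl carbon path, -53.7 kcal/mol, is lower than that on the lighter-group carbon to carbonyl carbon path, -51.7 kcal/mol.

One more look at the two barriers, with the level named in the clause itself: the barrier in electronic energy above the separated molecules at B3LYP-D3(BJ)/def2-SVP in the gas phase on the heavier-group carbon to carbonyl carbon path, 17.8 kcal/mol, is higher than that on the lighter-group carbon to carbonyl carbon path, 14.9 kcal/mol.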